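`COc1ccccc1[C@H:3](C)[c:2]1[n:1][o:9][c:5](=O)[o:4]1`

The bonds to settle are C3-N1, C3-C2, N1-O9 and C5-O4, in the reaction as drawn: `COc1ccccc1[C@H:3](C)[c:2]1[n:1][o:9][c:5](=O)[o:4]1>>COc1ccccc1[C@H:3](C)[N:1]=[C:2]=[O:4].O=[C:5]=[O:9]`. As drawn, from left to right, this step is a loss of carbon dioxide from a dioxazolone to an isocyanate (the Lossen type).

The starting material is one neutral molecule with no formal charges. Its five-membered ring runs from C2 to N1, O9, C5 and O4 and back to C2, so the ring holds two carbons, one nitrogen and two oxygens. N1 and O9 are bonded directly to each other. C5 stands between O9 and O4 and carries a carbonyl oxygen outside the ring. C2 stands between N1 and O4 and carries the side chain. That side chain starts at C3, a stereocentre bearing one hydrogen, one methyl group and a benzene ring. The benzene ring has a methoxy group ortho to the carbon attached to C3.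

One bond forms, C3-N1, and three break: C3-C2, N1-O9 and C5-O4. The ring is cut at N1-O9 and at C5-O4, so it comes apart into two fragments. C2-O4 rises to a double bond, and O9-C5 rises to a double bond. In the isocyanate, C3 is bonded to N1 in the place of C2, and C2 bears N1 and O4, with a double bond to each. Carbon dioxide is C5 with O9 and the old carbonyl oxygen. C3 keeps its hydrogen, methyl group and benzene ring, and it is drawn with the same handedness on both sides, with N1 in the place of C2.

B3LYP-D3(BJ)/def2-SVP, gas phase, for energies, geometries and harmonic frequencies alike; in this class one molecule passes through the saddle point, and both barriers count from the reactant at its lowest located minimum. The energy that vibrations keep at absolute zero, the zero-point energy, differs between starting point and saddle point: that difference is added. 37.3 kcal/mol in electronic energy, 34.2 kcal/mol with zero-point energy: a correction of -3.1 kcal/mol. In the 233 reactions counted for this class the median correction is -3.2 kcal/mol, four in five from -3.3 kcal/mol to -3.0 kcal/mol. A margin of 0.2 kcal/mol around the electronic barrier less 3.2 kcal/mol took in at least four in five of these reactions: keep it for a further reaction. For this reaction the median correction gives 34.1 kcal/mol, the computed barrier 34.2 kcal/mol: a gap of 0.1 kcal/mol, inside the margin.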